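At the reactant end of the path every bond stands as drawn in the intact sulfoxide `C[S@](=O)[C@H]1CCCCC1=O`. The step as drawn runs `C[S@:5](=[O:6])[C@@H:8]1C(=O)CCC[CH2:1]1>>C[S:5][OH:6].O=C1CCC[CH:1]=[CH:8]1`. As drawn, from left to right, this step is a sulfoxide syn elimination.

The reactant is a cyclohexanone, with a carbocycle of six atoms that includes the carbonyl carbon. On the ring carbon C8, directly beside that carbonyl carbon, stands the sulfinyl group: S5 bears a methyl group and the oxygen O6, and is bonded to C8. C8 carries one hydrogen as well. Its other ring neighbour is C1, a methylene carbon, and H1 is one of the two hydrogens on C1. From C1 a chain of three further methylene carbons leads round the ring to the carbonyl carbon. Both S5 and C8 are drawn as stereocentres. Every species in the step is drawn free of formal charge.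

Read across to the products, the reacting atoms form a connected chain: O6 on S5, S5 on C8, C8 on C1, and H1 on C1. Along this chain one bond forms and two break in the same step. H1-O6 forms, placing H1 on the sulfinyl oxygen. H1-C1 breaks, and C1 keeps its remaining hydrogen. C8-S5 breaks, detaching the sulfur from the ring. C1-C8 rises to a double bond, and S5-O6 drops to a single bond.

The sulfur group departs as methanesulfenic acid `C[S:5][OH:6]`, in which S5 holds the methyl group and O6, and O6 holds the former H1. The ring remains as cyclohexenone `O=C1[CH:8]=[CH:1]CCC1`, with C1 and C8 as its two alkene carbons, each bearing one hydrogen. The carbonyl group is untouched and stands directly beside the new double bond, attached at C8. The three other methylene carbons of the ring and the methyl group on S5 are carried through unchanged. The products as drawn carry no stereocentre.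

Counted from the minimum at the reactant end of the path, the energies are electronic, at B3LYP-D3(BJ)/def2-SVP in the gas phase; how far a bond has come is measured by the share made of its change in Wiberg bond order from end to end of the path. 15.8 kcal/mol is the barrier, -5.7 kcal/mol the reaction energy. The saddle point has H1-O6 at 1.32 Å (bond order 0.38), H1-C1 at 1.30 Å (bond order 0.50) and C8-S5 at 2.50 Å (bond order 0.34). 49%: so far, on the mean, the three forming and breaking bonds have come at the saddle point; over 34 steps of the class, computed alike, the median is 50%, and the middle eight tenths run from 49% to 52%: this step lies at the lower edge of that span, within a point of its end. Of these steps the half with a reaction energy of +1.1 kcal/mol or under has its saddle points at a median of 50%, the other half at 51%: within a point of each other: in this class the two halves do not part; this step is of the half with the lower reaction energies. Three classes computed alike, in the order of their median reaction energies, each with that median and with the median of how far the bonds have come at its saddle points: a gas-phase shift of a hydrogen from oxygen to silicon within the Lewis adduct of a silylene with a single water or alcohol molecule, the second half of the insertion into the O-H bond, 39 steps: -55.9 kcal/mol, 60%; a [3,3]-sigmatropic rearrangement of an allylic imidate to an amide (the Overman type), 90 steps: -19.1 kcal/mol, 45%; this step's class, 34 steps: +1.1 kcal/mol, 50%. On a next step of this step's class allow for 2 points to either side of the class's median: eight of ten or more of its steps lie within that. A basis as small as def2-SVP describes oxidised sulfur poorly. On the same geometries the more reliable ωB97M-V/def2-TZVP gives this step a barrier of 28.3 kcal/mol. For steps of this kind ωB97M-V/def2-TZVP puts the reaction energy about 9 kcal/mol higher than B3LYP-D3(BJ)/def2-SVP does, which would make it about +3 kcal/mol for this step. In electronic energy the step is therefore uphill, not downhill. At ωB97M-V/def2-TZVP the median reaction energy for this step's class would be about +10 kcal/mol in place of +1.1 kcal/mol.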